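In this case the groups on the reacting atoms can be read off the drawing before any energy is considered: `CC(=O)[N-:5]/[N+:3](C)=[N:2]/C.C/[CH:8]=[CH:1]/OC(F)(F)F>>CC(=O)[N:5]1[N:3](C)[N:2](C)[C@H:8](C)[C@H:1]1OC(F)(F)F`. The left-hand partner is an open chain of three nitrogens. N5 at one end bears the acetyl group and a formal negative charge; N3 in the middle bears a methyl group and a formal positive charge; N2 at the other end bears a methyl group and is drawn doubly bonded to N3. The right-hand partner is an alkene: C8 carries a methyl group, C1 carries the oxygen of the trifluoromethoxy group, and these two substituents are drawn trans across the double bond. The carbonyl carbon of the acetyl group stands next to N5, and the three fluorines stand on the carbon beyond the oxygen at C1.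

Now to the bonds. The ends of the nitrogen chain, N2 and N5, meet the two alkene carbons: N2-C8 forms and N5-C1 forms. The drawn pairing joins the methyl-bearing carbon to the methyl-bearing end of the chain, and the oxygen-bearing carbon to the acetyl-bearing nitrogen. N2-N3 drops to a single bond, C8-C1 drops to a single bond, and N3-N5 is drawn as a single bond on both sides. The product is neutral as drawn, with no formal charge on N5 or N3. It is a five-membered ring of three nitrogens and two carbons, with stereocentres at C8 and C1.

All of this belongs to one step. At its saddle point the reacting atoms form a ring of five atoms, and the arrangement is exo. Endo and exo go by the alkene's methyl group here, and not by its ether group.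

Each number in a solvent rests on single points at the gas-phase geometries, in electronic energy at B3LYP-D3(BJ)/def2-SVP, and is set against the gas phase; the barrier is counted from the complex of the two partners; up to 0.5 kcal/mol counts as about the same. For the exo saddle point the calculation finds a barrier of 12.2 kcal/mol in the gas phase. The conductor-like model raises the barrier by 1.6 kcal/mol in acetonitrile and raises it by 0.9 kcal/mol in toluene. SMD raises the barrier by 1.7 kcal/mol in acetonitrile and raises it by 0.5 kcal/mol in toluene: the second counts as about the same as in the gas phase. The conductor-like model and SMD lie within 0.5 kcal/mol of each other in the barrier, for each solvent. The acetyl group stays on N5 in the product, and the trifluoromethoxy group stays on C1. By charge is meant the IAO charge. The labelled atoms are N5, which bears the acetyl group, N3 and N2, which each bear a methyl group, C8, which bears a methyl group, and C1, which bears the trifluoromethoxy group; at them N2-C8 and N5-C1 form, and N2-N3 and C8-C1 drop to single bonds. Signs aside, the labelled atoms bear 0.21 e less charge at the transition state than at the reactant end of the path. Take 100 steps computed alike whose labelled atoms bear over 0.10 e less charge, signs aside, at the transition state: acetonitrile in the conductor-like model lowers the barrier in 31 of them, leaves it about the same in 35 and raises it in 34; this step is among the 34 with the higher barrier; in SMD acetonitrile raises this step's barrier.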